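The step is written `O=C1CC/[N+:2](=[CH:3]/C2CC2)[N-:4]1.C[N:5]=[CH2:9]>>C[N:5]1[C@@H:3](C2CC2)[N:2]2CCC(=O)[N:4]2[CH2:9]1`. The step drawn here, read from left to right, is a 1,3-dipolar cycloaddition of an azomethine imine to an imine. At the reactant end of the path the azomethine imine is `O=C1CC/[N+:2](=[CH:3]/C2CC2)[N-:4]1` and the imine is `C[N:5]=[CH2:9]`.

The azomethine imine contains a five-membered ring. The members of this ring are a carbonyl carbon, two methylene carbons and two nitrogen atoms joined to each other. N2 carries the formal positive charge and is drawn double-bonded to C3, which stands outside the ring and bears one hydrogen and a cyclopropyl group. N4 carries the formal negative charge and is joined to the carbonyl carbon. The three atoms C3, N2 and N4 make up the dipole, with N2 as its middle atom. In the imine, N5 bears a methyl group and is double-bonded to C9, a methylene carbon. Two bonds form in this step, C3-N5 and N4-C9, and they join the two ends of the dipole to the two atoms of the imine. C3-N2 and N5-C9, each drawn double at the reactant end, drop to a single bond. The transition state of this step has the endo shape. What stands open is where that transition state lies, how high it is, and how the two new bonds divide the change between them.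

For the energies along this path, unless something else is named, barriers are counted from the complex of the two partners and given in electronic energy, in the gas phase, at B3LYP-D3(BJ)/def2-SVP. The bond orders are of Wiberg's kind, in the IAO basis.

The atoms to watch are C3 and N5 on one side, N4 and C9 on the other. At 2% of the stretch of the path in which the bonds change, the electronic energy at B3LYP-D3(BJ)/def2-SVP in the gas phase is 4.4 kcal/mol above the complex of the two partners, with C3-N5 at 2.58 Å (bond order 0.06), N4-C9 at 2.57 Å (0.08).

Where does the transition state lie? 45% of the stretch of the path in which the bonds change lies before the transition state. The climb to it comes out as a 14.3 kcal/mol barrier above the complex of the two partners, in electronic energy at B3LYP-D3(BJ)/def2-SVP in the gas phase. The same climb comes out as a 16.1 kcal/mol barrier above the complex of the two partners, in electronic energy at ωB97M-V/def2-TZVP//B3LYP-D3(BJ)/def2-SVP in the gas phase.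

How far have the bond changes come at this saddle point? Judged by how far the bond changes have come at the transition state, 37% on average (under 40% early, over 60% late), the transition state is early; the per cent of the stretch says where it lies on the way, which is another measure. Which of the two new bonds has come further there? C3-N5 is further along than N4-C9 at the transition state.

Do the two new bonds change together or one after the other? Along the path C3-N5 changes before N4-C9. Each new bond has its own mark on this stretch: C3-N5 has made half of its change by 47% of the stretch of the path in which the bonds change, and N4-C9 has made half of its change by 66% of that stretch. The path runs in one stage.

The next place to look is again at C3 and N5, and at N4 and C9. At 96% of the stretch of the path in which the bonds change, the electronic energy at B3LYP-D3(BJ)/def2-SVP in the gas phase is 8.6 kcal/mol below the complex of the two partners, with C3-N5 at 1.48 Å (bond order 0.96), N4-C9 at 1.60 Å (0.86). The path goes on beyond the point at 96% of that stretch: the energy there is still 11.9 kcal/mol above the minimum at the product end of the path. The calculation gives a reaction energy that comes to -20.5 kcal/mol between the minima at the two ends of the path, in electronic energy at B3LYP-D3(BJ)/def2-SVP in the gas phase.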